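`O=[S:3]1(=O)[CH2:2][CH:5]=[CH:8][C:4](c2ccc(Cl)cc2)=[CH:6][CH2:10]1>>O=[S:3]=O.Clc1ccc(/[C:4](=[CH:8]/[CH:5]=[CH2:2])[CH:6]=[CH2:10])cc1`

`O=[S:3]1(=O)[CH2:2][CH:5]=[CH:8][C:4](C2CCC2)=[CH:6][CH2:10]1>>O=[S:3]=O.C1CC(/[C:4](=[CH:8]/[CH:5]=[CH2:2])[CH:6]=[CH2:10])C1`

Each of the two reactions drawn here, read from left to right, is a cheletropic loss of sulfur dioxide from a 2,7-dihydrothiepine 1,1-dioxide to a hexa-1,3,5-triene whose middle double bond is cis along the chain.

The single change between the two structures is the group on C4: the 4-chlorophenyl member carries a 4-chlorophenyl group there, and the cyclobutyl member carries a cyclobutyl group. The 4-chlorophenyl group is a benzene ring with a chlorine opposite the carbon of attachment; the cyclobutyl group is a saturated ring of four carbons, attached through one of them. Each reactant is a seven-membered ring of one sulfur and six carbons, with two oxygens on the sulfur. Read round the ring, the labels run S3, C2, C5, C8, C4, C6, C10, and C10 is bonded back to S3. C5-C8 and C4-C6 are the ring double bonds, and the single bond C8-C4 joins them. In both members C2-S3 and C10-S3 break, and S3 leaves with its two oxygens as sulfur dioxide. C2-C5, C8-C4 and C6-C10 each rise to a double bond, while C5-C8 and C4-C6 each drop to a single bond. C4 is bonded to neither S3, C2 nor C10: C6 stands between C4 and C10, and C8 and C5 stand between C4 and C2. The other product of each member is the open triene with the chain C2, C5, C8, C4, C6, C10, where C2 and C10 are methylene ends and the group stays on C4, in the middle double bond.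

Both kinds of energy rest on the geometries computed at B3LYP-D3(BJ)/def2-SVP, and the harmonic frequencies are computed there too; the barriers are told at B3LYP-D3(BJ)/def2-SVP, in the gas phase, all of them; either member's barrier starts from the reactant at its lowest located minimum; which barrier is the lower is said only for gaps over 1.0 kcal/mol; zero-point-corrected means that the zero-point energy of the harmonic vibrations is added to the electronic energy.

The 4-chlorophenyl member's barrier stands at 23.3 kcal/mol and the cyclobutyl member's at 21.4 kcal/mol in electronic energy; the cyclobutyl member's is the lower by 1.9 kcal/mol.

In the zero-point-corrected energy the barrier is 20.4 kcal/mol for the 4-chlorophenyl member and 18.7 kcal/mol for the cyclobutyl member; the cyclobutyl member's is the lower by 1.7 kcal/mol.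

With the change of the kind of energy the 4-chlorophenyl member's barrier moves by -2.9 kcal/mol and the cyclobutyl member's by -2.7 kcal/mol; the gap between the two, counted as the cyclobutyl member's barrier less the 4-chlorophenyl member's, changes from -1.9 kcal/mol to -1.7 kcal/mol, by 0.2 kcal/mol.

Among 128 counted pairs that 92 reactions of the class form, the median size of a barrier's move is 2.8 kcal/mol, that of a gap's move 0.1 kcal/mol; 0.2 kcal/mol or less holds for eight of ten gaps; of the 67 pairs whose gap is called in electronic energy, the order is kept in the zero-point-corrected energy by 62, turned round by none and too close to call for 5; this pair is one of those counted.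

Turning to a further pair of the class, what the gap is in electronic energy serves as the estimate in the zero-point-corrected energy, and 0.2 kcal/mol is what eight of ten keep within; a single barrier is another matter: its median move, 2.8 kcal/mol, is at least twice the gap's, 0.1 kcal/mol; none of these numbers says how accurate the harmonic treatment is.

With 0.2 kcal/mol, the move of this pair's gap lies within the 0.2 kcal/mol that eight of ten keep; the order of the two holds, with the cyclobutyl member the lower in electronic energy as in the zero-point-corrected energy.

How often such an estimate holds was counted on some computed cases of the class; for further cases it may hold less often.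

The electronic barriers are better taken from ωB97M-V/def2-TZVP, which on the same geometries gives 40.1 kcal/mol for the 4-chlorophenyl member and 38.6 kcal/mol for the cyclobutyl member.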